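Read the groups off the drawing first: `O[CH2:9][CH2:7][OH:2].[H]/[N:6]=[CH:3]\NO>>ON[CH:3]([NH2:6])[CH2:9]O.[O:2]=[CH2:7]`. In `O[CH2:9][CH2:7][OH:2]`, C7 carries the hydroxyl oxygen O2, and O2 carries H2. Next to C7 stands C9, which bears a second hydroxyl group. In `[H]/[N:6]=[CH:3]\NO`, C3 carries a hydroxylamino group and is double-bonded to N6, and N6 has a hydrogen of its own.

The two sides of the arrow tell what has to change. C9-C3 forms and H2-N6 forms. C9-C7 breaks and O2-H2 breaks. C7-O2 rises to a double bond, and C3-N6 drops to a single bond. C7 and O2 leave as `[CH2:7]=[O:2]`, and everything else ends up in `[NH2:6][CH:3]([CH2:9]O)NO`. H2, O2, C7, C9, C3 and N6 form a ring of six atoms at the transition state.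

From the structures alone, the forecaster expected a costly step. It reasoned that nothing in the drawn molecules weakened the ordinary saturated bond C9-C7. That bond would have to break with no outside help. The forecaster argued that H2 was light and would move to N6 before C9-C7 changed. It thought the heavy atoms would follow the hydrogen. The forecaster argued that the strong carbonyl would arrive only late, and it judged that the transition state should be late. It expected the path to run through its single saddle in one continuous stage.

Now to the calculation. The level is B3LYP-D3(BJ)/def2-SVP in the gas phase and the energies are given in electronic energy, unless something else is named; a barrier is counted from the complex of the two partners. The bond orders are of Wiberg's kind, in the IAO basis and the charges are IAO charges.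

Watch H2 and C9: 1% into the stretch of the path in which the bonds change, the electronic energy at B3LYP-D3(BJ)/def2-SVP in the gas phase stands at 8.4 kcal/mol above the complex of the two partners; C9-C3 is 2.87 Å long (bond order 0.01), H2-N6 is 1.73 Å long (0.14), C9-C7 is 1.57 Å long (0.96), O2-H2 is 0.99 Å long (0.73).

Where does the transition state lie? The transition state lies at 58% of the stretch of the path in which the bonds change. The blind forecast that the transition state would be late holds: judged by how far the bond changes have come, the transition state is late.

How high is that saddle point? The climb comes out as a barrier of 64.5 kcal/mol in electronic energy above the complex of the two partners at B3LYP-D3(BJ)/def2-SVP in the gas phase. Beside it stands a barrier of 71.0 kcal/mol in electronic energy above the complex of the two partners at ωB97M-V/def2-TZVP//B3LYP-D3(BJ)/def2-SVP in the gas phase. On the height of the barrier, the blind forecast of 45.0 kcal/mol for the barrier in electronic energy above the complex of the two partners at B3LYP-D3(BJ)/def2-SVP in the gas phase lies 19.5 kcal/mol under the calculated value.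

Do the bonds change together or one after the other? Along the path H2-N6 changes before C9-C3. For H2-N6 set beside C9-C7, the blind forecast that H2-N6 would change before C9-C7 along the path stays open: the calculation does not settle it. As for the shape of the whole path, the forecast that the path would run in one stage holds: the path has a single stage.

Back to C9: 98% into the stretch of the path in which the bonds change, the electronic energy at B3LYP-D3(BJ)/def2-SVP in the gas phase stands at 33.1 kcal/mol above the complex of the two partners; C9-C3 is 1.68 Å long (bond order 0.89), H2-N6 is 1.02 Å long (0.88), C9-C7 is 2.59 Å long (0.04), O2-H2 is 1.92 Å long (0.04).

At 98% of that stretch the path is not yet at its end: the energy there lies 19.3 kcal/mol above the minimum at the product end of the path. The calculation gives a reaction energy of 13.8 kcal/mol in electronic energy between the minima at the two ends of the path at B3LYP-D3(BJ)/def2-SVP in the gas phase.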